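`C[C@H:2]1[CH:5]=[CH:4][CH2:8][S@@:7](=O)[O:6]1>>C/[CH:2]=[CH:5]/[CH:4]=[CH2:8].O=[S:7]=[O:6]`

`O=[N+]([O-])c1cccc([C@H:2]2[CH:5]=[CH:4][CH2:8][S@@:7](=O)[O:6]2)c1>>O=[N+]([O-])c1cccc(/[CH:2]=[CH:5]/[CH:4]=[CH2:8])c1.O=[S:7]=[O:6]`

As drawn, from left to right, either reaction is a retro-hetero-Diels-Alder loss of sulfur dioxide from a sultine to a diene.

The methyl member and the 3-nitrophenyl member share one reacting core, a six-membered ring of four carbons, one sulfur and one oxygen. Round the ring, C2 is bonded to C5, C5 is joined to C4 by a double bond, C4 is bonded to the methylene carbon C8, C8 to S7, S7 to O6, and O6 back to C2. S7 also carries an oxygen outside the ring, drawn with a double bond, and C2 carries one hydrogen and the varied group. Two bonds break in each reaction, C8-S7 and C2-O6, and the ring opens into two molecules. The other drawn changes are changes of bond type: C8-C4 rises to a double bond, C5-C2 rises to a double bond, O6-S7 rises to a double bond, and C4-C5 drops to a single bond.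

The one group that is changed stands on C2, an atom at one end of the breaking C2-O6 bond. In the methyl member it is a methyl group. In the 3-nitrophenyl member it is a benzene ring attached to C2 through one ring carbon, with a nitro group meta to that attachment, outside the labelled atoms. Each reaction gives sulfur dioxide, which holds S7, O6 and the oxygen outside the ring, and a diene with the chain C2, C5, C4, C8, a methylene end at C8 and the varied group on C2.

The kind of energy and the medium stay the same throughout: electronic energy, in the gas phase; for either member a barrier is the height above the reactant at its lowest located minimum; gaps of 1.0 kcal/mol or less are left uncalled; the geometries come from B3LYP-D3(BJ)/def2-SVP for both levels.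

At B3LYP/def2-SVP, the methyl member has a barrier of 18.7 kcal/mol and the 3-nitrophenyl member one of 17.2 kcal/mol: the two lie 1.5 kcal/mol apart, and the 3-nitrophenyl member has the lower barrier.

The methyl member comes to a barrier of 18.8 kcal/mol at B3LYP-D3(BJ)/def2-SVP, the 3-nitrophenyl member to one of 17.2 kcal/mol: the two lie 1.6 kcal/mol apart, and the 3-nitrophenyl member has the lower barrier.

The barriers move by +0.1 kcal/mol for the methyl member and by 0.0 kcal/mol for the 3-nitrophenyl member between B3LYP/def2-SVP and B3LYP-D3(BJ)/def2-SVP; with its sign, as the 3-nitrophenyl member's barrier less the methyl member's, the gap reads -1.5 kcal/mol and then -1.6 kcal/mol: a move of 0.1 kcal/mol.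

Across 240 counted pairs of 221 reactions in this class, a single barrier moves by a median of 0.4 kcal/mol, the gap of a pair by a median of 0.2 kcal/mol, signs left aside; eight of ten gaps keep within 0.6 kcal/mol; among the 113 pairs with a called gap at B3LYP/def2-SVP the order is the same at B3LYP-D3(BJ)/def2-SVP for 105, the other way round for none and too close to call for 8; this pair is one of those counted.

When a further pair of the class is taken up, what the gap is at B3LYP/def2-SVP serves as the estimate at B3LYP-D3(BJ)/def2-SVP, and 0.6 kcal/mol is what eight of ten keep within; a single barrier is another matter: its median move, 0.4 kcal/mol, is at least twice the gap's, 0.2 kcal/mol; none of these numbers says how accurate either level is.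

With 0.1 kcal/mol, the move of this pair's gap lies within the 0.6 kcal/mol that eight of ten keep; the 3-nitrophenyl member has the lower barrier at B3LYP/def2-SVP and at B3LYP-D3(BJ)/def2-SVP alike: the order holds.

How often such an estimate holds was counted on some computed cases of the class; for further cases it may hold less often.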